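What could the forecaster see? It saw the drawn structures, the bonds that change, the level and the medium. Every number of the calculation stayed hidden from it.

What do the structures show? The whole step, drawn on one line, is `C[N-:6][N+:3]#[C:5]C(F)(F)F.O=C(C(F)(F)F)[C:8]1=[CH:1]CCC1>>C[N:6]1[N:3]=[C:5](C(F)(F)F)[C@@H:1]2CCC[C@:8]12C(=O)C(F)(F)F`.

The step drawn here, read from left to right, is a 1,3-dipolar cycloaddition of a nitrile imine to an alkene.

Partner A is `C[N-:6][N+:3]#[C:5]C(F)(F)F`, which bears N3, C5 and N6, and partner B is `O=C([C:8]1=[CH:1]CCC1)C(F)(F)F`, which bears C1 and C8. Partner A has a methyl group on N6 and a trifluoromethyl group on C5, with N3 between them. Partner B is a ring of five carbons whose double bond joins C1 to C8. C1 carries a hydrogen, and C8 carries the ketone group with its trifluoromethyl group. C5-C1 forms, N6-C8 forms, C5-N3 drops to a double bond, and C1-C8 drops to a single bond. The product holds a new ring of five atoms, N6, N3, C5, C1 and C8, fused to the old one.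

Which new bond should be the shorter at the saddle point? The forecaster reasoned that the trifluoromethyl ketone would make the enone strongly electron poor. It expected electron density to flow from the dipole into C1. Bond formation at C5-C1 was therefore expected to run ahead of bond formation at N6-C8. The forecaster reasoned that the quaternary center growing at C8 would hold N6-C8 back further. It expected a clearly asynchronous transition state, with a length guessed for each of the two bonds.

What should the climb cost? The forecaster reasoned that trifluoromethyl groups on both partners would lower the frontier orbitals on both sides and partly cancel each other's activating effect. It judged that the trisubstituted cyclic alkene would be more hindered than a terminal one. It mistakenly thought that the s-trans enone would offer less direct carbonyl conjugation with the forming bond, though an s-trans enone is as directly conjugated as an s-cis one, and it reasoned that bringing two molecules together would carry an entropic cost. The forecaster inferred its barrier from these points.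

And where on the path should the saddle point lie? The forecaster concluded that the transition state would be central.

Does a saddle point join the two sides? The optimised structure has a single imaginary frequency of 234i cm-1, and the path runs in one stage.

What are the lengths at that point? The computed saddle point has C5-C1 measuring 2.29 Å at the transition state. The forecast of 2.15 Å for C5-C1 came out 0.14 Å too short, which counts as a hit. Its other forming bond comes out with N6-C8 measuring 2.64 Å. The forecast of 2.45 Å for N6-C8 came out 0.19 Å too short. The finished ring has C5-C1 measuring 1.52 Å at the product end of the path and N6-C8 measuring 1.49 Å.

By bond order is meant the Wiberg bond order in the IAO basis, by charge the IAO charge, at B3LYP-D3(BJ)/def2-SVP. How far have the bonds come at the saddle point? The calculation has C5-C1 with a bond order of 0.25 at the transition state and N6-C8 with a bond order of 0.10. The other reacting bonds stand with C5-N3 with a bond order of 2.02, C1-C8 with a bond order of 1.56 and N6-N3 with a bond order of 1.56. Of the stretching of the two forming bonds in the imaginary mode, C5-C1 makes up 70%. Along the path N6-C8 lags behind C5-C1. The step has a synchronicity of 0.62 at the transition state. C5-C1 has made 24% of its change in bond order at the transition state, and N6-C8 has made 11% of its change in bond order. The two forming bonds have made 17% of their change in bond order on average. The blind forecast that the transition state would be central does not hold: the saddle point is early.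

How much does the step release, and how high is the climb? What follows is free energy (harmonic, 1 M) at ωB97M-V/def2-TZVP on geometries from B3LYP-D3(BJ)/def2-SVP in the gas phase, with each barrier counted from the separated molecules, wherever nothing else is named. Over the whole step the calculation arrives at a -51.0 kcal/mol reaction energy between the separate, relaxed molecules of the two sides, in free energy (harmonic, 1 M) at ωB97M-V/def2-TZVP//B3LYP-D3(BJ)/def2-SVP in the gas phase. One set of structures, the saddle point and the minima on both sides as optimised at B3LYP-D3(BJ)/def2-SVP, gives a barrier in free energy (harmonic, 1 M) above the separated molecules in the gas phase of 6.9 kcal/mol at B3LYP-D3(BJ)/def2-SVP, 6.8 kcal/mol at B3LYP-D3(BJ)/6-31G(d), 11.7 kcal/mol at M06-2X/6-311+G(d,p), 9.8 kcal/mol at ωB97X-D/def2-SVP and 13.5 kcal/mol at ωB97M-V/def2-TZVP. The blind forecast of 22.0 kcal/mol for the barrier in free energy (harmonic, 1 M) above the separated molecules at ωB97M-V/def2-TZVP//B3LYP-D3(BJ)/def2-SVP in the gas phase came out 8.5 kcal/mol too high.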